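Student: Could you walk me through this reaction along its path, one bond at a time?

Tutor: Gladly. We begin with the drawing: `CC(C)(C)[S@:7](=[O:1])[S:4][CH2:3]c1cccc(Cl)c1>>CC(C)(C)[S:7][OH:1].Clc1cccc([CH:3]=[S:4])c1`. Read the left side atom by atom. S7 carries a tert-butyl group, it is double-bonded to O1, and it is joined to S4. S4 is joined in turn to C3. C3 carries H3, a second hydrogen and a benzene ring with a chlorine in the meta position. So a chain runs from O1 through S7, S4 and C3 to H3. At the transition state these five atoms form a ring.

Now the right side. The former H3 sits on O1, and O1 is still joined to S7, which keeps its tert-butyl group. S4 has parted from S7 and stays on C3. The drawing therefore asks for one new bond, H3-O1, and two broken ones, H3-C3 and S4-S7. Beside these, C3-S4 rises to a double bond, and S7-O1 drops to a single bond.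

As drawn, from left to right, this step is a syn elimination of a thiosulfinate over five centres, giving a thiocarbonyl compound and a sulfenic acid. The path runs in one stage.

Two conventions come next. The level is B3LYP-D3(BJ)/def2-SVP in the gas phase, the energies are given in electronic energy and a barrier is counted from the minimum at the reactant end of the path, unless something else is named. By bond order is meant the Wiberg bond order in the IAO basis, by charge the IAO charge.

Now we walk along the path. Keep your eye on H3 with its two partners, C3 and O1, and on S4-S7. 25% of the way along the stretch of the path in which the bonds change, the electronic energy at B3LYP-D3(BJ)/def2-SVP in the gas phase lies 8.0 kcal/mol above the minimum at the reactant end of the path; H3-O1 measures 1.63 Å (bond order 0.13), H3-C3 measures 1.13 Å (0.78), S4-S7 measures 2.47 Å (0.63).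

Where does the transition state lie? The transition state is reached at 45% of the stretch of the path in which the bonds change. At that point the calculation finds a 14.8 kcal/mol barrier at B3LYP-D3(BJ)/def2-SVP in the gas phase, in electronic energy, above the minimum at the reactant end of the path. Beside it stands a 24.3 kcal/mol barrier at ωB97M-V/def2-TZVP//B3LYP-D3(BJ)/def2-SVP in the gas phase, in electronic energy, above the minimum at the reactant end of the path.

How far have the bond changes come at the transition state? Judged by how far the bond changes have come at the transition state, 52% on average (under 40% early, over 60% late), the transition state is central; the per cent of the stretch says where it lies on the way, which is another measure.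

Which has come further at the transition state, H3-C3 or H3-O1? H3-C3 and H3-O1 are about equally far along at the transition state.

And do H3-C3 and H3-O1 change together or one after the other? Along the path H3-C3 and H3-O1 change together.

By what point has each of H3-O1, H3-C3 and S4-S7 made half of its change? H3-O1 has made half of its change by 44% of the stretch of the path in which the bonds change, H3-C3 has made half of its change by 44% of that stretch, and S4-S7 has made half of its change by 46% of that stretch.

Now take H3-O1, H3-C3 and S4-S7 once more, on the product side of the transition state. 50% of the way along the stretch of the path in which the bonds change, the electronic energy at B3LYP-D3(BJ)/def2-SVP in the gas phase lies 13.1 kcal/mol above the minimum at the reactant end of the path; H3-O1 measures 1.07 Å (bond order 0.63), H3-C3 measures 1.55 Å (0.24), S4-S7 measures 2.54 Å (0.38).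

The point at 50% of that stretch is not the path's end: its energy stands 7.6 kcal/mol above the minimum at the product end of the path. For the step as drawn the calculation gives a 5.5 kcal/mol reaction energy at B3LYP-D3(BJ)/def2-SVP in the gas phase, in electronic energy, between the minima at the two ends of the path. The def2-SVP basis is too small for the bonds of oxidised sulfur. B3LYP-D3(BJ)/def2-SVP puts this step's reaction energy too low: on the same geometries ωB97M-V/def2-TZVP gives +15.2 kcal/mol.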